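Let us put the step on the board: `FC(F)(F)[C:1]#[CH:6].CCO[BH:4]OCC>>CCO[B:4](OCC)[C:1](C(F)(F)F)=[CH2:6]`. Two bonds have to form, C1-B4 and C6-H4, and one has to break, B4-H4. The atom H4 starts on boron and ends on C6, the terminal carbon, which keeps the hydrogen it already carries. Boron, with its two ethoxy groups, ends on C1, the carbon that bears the trifluoromethyl group. Between these two carbons, C1-C6 is drawn triple on the left and double on the right. The step drawn here, read from left to right, is a hydroboration of an alkyne by a free monomeric borane, boron and hydrogen adding to one side over four centres.

Now, what do we have to work with? The saddle point and the minima on both sides were optimised at B3LYP-D3(BJ)/def2-SVP, in the gas phase, and that is the geometry's own level. Every other level we look at today is a single point on those geometries. The open questions are plain. How high is the barrier at the geometry's own level? What does each of the other levels do to that number, and by how much? And what of the reaction energy, level by level? Unless something else is named, barriers are counted from the separated molecules and given in electronic energy, in the gas phase, at B3LYP-D3(BJ)/def2-SVP.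

Let us take the shifts one at a time and hold off on the barriers themselves for a moment. We begin with the dispersion term, and at B3LYP-D3(BJ)/def2-SVP, in electronic energy, the D3(BJ) dispersion term lowers the barrier, counted from the separated molecules, by 7.2 kcal/mol. On to the basis sets. Here, set against B3LYP-D3(BJ)/def2-SVP, B3LYP-D3(BJ)/6-31G(d)//B3LYP-D3(BJ)/def2-SVP raises the barrier, counted from the separated molecules, by 1.5 kcal/mol; both barriers are in electronic energy in the gas phase. For the next basis set, set against B3LYP-D3(BJ)/def2-SVP, B3LYP-D3(BJ)/def2-TZVP//B3LYP-D3(BJ)/def2-SVP raises the barrier, counted from the separated molecules, by 6.7 kcal/mol; both barriers are in electronic energy in the gas phase. Then the other functional, with its two basis sets. Set against B3LYP-D3(BJ)/def2-SVP, M06-2X/6-311+G(d,p)//B3LYP-D3(BJ)/def2-SVP raises the barrier, counted from the separated molecules, by 3.6 kcal/mol; both barriers are in electronic energy in the gas phase. Last of the shifts, set against B3LYP-D3(BJ)/def2-SVP, M06-2X/6-31G(d)//B3LYP-D3(BJ)/def2-SVP moves the barrier, counted from the separated molecules, by 0.8 kcal/mol: the two values count as about the same; both barriers are in electronic energy in the gas phase.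

With the shifts on the board, we can write down the barriers themselves, in the same order. Level after level on the same structures (the saddle point and the minima on both sides, from B3LYP-D3(BJ)/def2-SVP), the barrier in electronic energy above the separated molecules in the gas phase reads 32.6 kcal/mol at B3LYP-D3(BJ)/def2-SVP, 39.8 kcal/mol at B3LYP/def2-SVP, 34.1 kcal/mol at B3LYP-D3(BJ)/6-31G(d), 39.3 kcal/mol at B3LYP-D3(BJ)/def2-TZVP, 36.2 kcal/mol at M06-2X/6-311+G(d,p) and 33.4 kcal/mol at M06-2X/6-31G(d).

Now we turn from the saddle point to the two ends of the path, and we keep the same order of levels. We start with a reaction energy that comes to -59.7 kcal/mol between the separate, relaxed molecules of the two sides, in electronic energy at B3LYP-D3(BJ)/def2-SVP in the gas phase. Next to it stands a reaction energy that comes to -53.5 kcal/mol between the separate, relaxed molecules of the two sides, in electronic energy at B3LYP/def2-SVP//B3LYP-D3(BJ)/def2-SVP in the gas phase. Then we write a reaction energy that comes to -59.7 kcal/mol between the separate, relaxed molecules of the two sides, in electronic energy at B3LYP-D3(BJ)/6-31G(d)//B3LYP-D3(BJ)/def2-SVP in the gas phase and a reaction energy that comes to -52.9 kcal/mol between the separate, relaxed molecules of the two sides, in electronic energy at B3LYP-D3(BJ)/def2-TZVP//B3LYP-D3(BJ)/def2-SVP in the gas phase. We close the list with a reaction energy that comes to -55.5 kcal/mol between the separate, relaxed molecules of the two sides, in electronic energy at M06-2X/6-311+G(d,p)//B3LYP-D3(BJ)/def2-SVP in the gas phase and a reaction energy that comes to -58.6 kcal/mol between the separate, relaxed molecules of the two sides, in electronic energy at M06-2X/6-31G(d)//B3LYP-D3(BJ)/def2-SVP in the gas phase.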